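The ester `C[C:7](=[O:8])[O:6][CH2:1][CH2:2]C1CC1` is an acetate. Its alkoxy oxygen O6 sits on the methylene carbon C1, and the neighbouring carbon C2 carries a cyclopropyl ring and the hydrogen H2. On the other side of O6 stands the carbonyl carbon C7, which bears the carbonyl oxygen O8 and a methyl group. The step is drawn as `C[C:7](=[O:8])[O:6][CH2:1][CH2:2]C1CC1>>C[C:7]([OH:8])=[O:6].C1CC1[CH:2]=[CH2:1]`. The step drawn here, read from left to right, is an ester pyrolysis (syn elimination of an acid from a carboxylic or carbonic ester).

The drawing requires H2-O8 to form, while H2-C2 and C1-O6 break. C2-C1 rises to a double bond, O6-C7 gains double-bond character, and C7-O8 drops to a single bond. The cyclopropane ring carries no bond that changes in the drawing. At the transition state the reacting atoms form a ring of six atoms.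

The forecaster reasoned that the cyclopropyl ring should donate toward a partial positive charge on C2, but mistook the site of that charge, which in an ester pyrolysis builds on the carbon that loses the oxygen, here C1. It expected a barrier somewhat under that of a plain primary acetate. The forecaster judged that C1 offered no such help and that the acetate gave no special push. It reasoned that breaking a strong carbon-hydrogen bond and a carbon-oxygen bond at once should still make the elimination demanding. For the overall balance, the forecaster reasoned that a carbon-oxygen and a carbon-hydrogen bond would be traded for an oxygen-hydrogen bond and a carbon-carbon pi bond. It expected that balance to be endothermic in electronic energy, and slightly lessened by conjugation of the new double bond with the cyclopropane ring.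

Energies are given in electronic energy at ωB97M-V/def2-TZVP//B3LYP-D3(BJ)/def2-SVP in the gas phase, unless something else is named, and a barrier is counted from the reactant at its lowest located minimum. For the saddle point of this elimination, the calculation finds a barrier in electronic energy above the reactant at its lowest located minimum at ωB97M-V/def2-TZVP//B3LYP-D3(BJ)/def2-SVP in the gas phase that comes to 53.9 kcal/mol. The blind forecast of 45.0 kcal/mol for the barrier in electronic energy above the reactant at its lowest located minimum at ωB97M-V/def2-TZVP//B3LYP-D3(BJ)/def2-SVP in the gas phase lies 8.9 kcal/mol under the calculated value.

That figure is only the first of several for one and the same saddle point. With vibrations at rest included, the step shows a barrier in electronic energy with zero-point energy above the reactant at its lowest located minimum at ωB97M-V/def2-TZVP//B3LYP-D3(BJ)/def2-SVP in the gas phase that comes to 48.9 kcal/mol. Enthalpy is the next kind, with a barrier in enthalpy above the reactant at its lowest located minimum at ωB97M-V/def2-TZVP//B3LYP-D3(BJ)/def2-SVP in the gas phase that comes to 49.1 kcal/mol. Free energy follows, and the harmonic treatment yields a barrier in free energy (harmonic, 1 atm) above the reactant at its lowest located minimum at ωB97M-V/def2-TZVP//B3LYP-D3(BJ)/def2-SVP in the gas phase that comes to 48.0 kcal/mol. Seen as a shift, going from electronic energy to free energy (harmonic, 1 atm) at B3LYP-D3(BJ)/def2-SVP in the gas phase lowers the barrier, counted from the reactant at its lowest located minimum, by 5.9 kcal/mol. The treatment of the low modes brings a barrier in free energy (low modes after Grimme, 1 atm) above the reactant at its lowest located minimum at ωB97M-V/def2-TZVP//B3LYP-D3(BJ)/def2-SVP in the gas phase that comes to 48.6 kcal/mol.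

One choice remains. For a dissolved species, the standard state of a free energy is the reference concentration at which that free energy is quoted, in place of a reference pressure for a gas. The harmonic treatment now stands at a barrier in free energy (harmonic, 1 M) above the reactant at its lowest located minimum at ωB97M-V/def2-TZVP//B3LYP-D3(BJ)/def2-SVP in the gas phase that comes to 48.0 kcal/mol. The low-mode treatment stands at a barrier in free energy (low modes after Grimme, 1 M) above the reactant at its lowest located minimum at ωB97M-V/def2-TZVP//B3LYP-D3(BJ)/def2-SVP in the gas phase that comes to 48.6 kcal/mol.

The step leads to acid and alkene. The path ends with a reaction energy of 9.9 kcal/mol in electronic energy between the minima at the two ends of the path at ωB97M-V/def2-TZVP//B3LYP-D3(BJ)/def2-SVP in the gas phase. The geometry method has a reaction energy of 10.0 kcal/mol in electronic energy between the minima at the two ends of the path at B3LYP-D3(BJ)/def2-SVP in the gas phase. The separated products show a reaction energy of 16.7 kcal/mol in electronic energy between the separate, relaxed molecules of the two sides at ωB97M-V/def2-TZVP//B3LYP-D3(BJ)/def2-SVP in the gas phase. The blind forecast of 11.0 kcal/mol for the reaction energy in electronic energy between the separate, relaxed molecules of the two sides at ωB97M-V/def2-TZVP//B3LYP-D3(BJ)/def2-SVP in the gas phase lies 5.7 kcal/mol under the calculated value.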